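Take this reaction as drawn, and tell me what you see around the reacting atoms: `c1ccc([N-:4][N+:7]#[CH:2])cc1.N#CC[CH:9]=[CH2:6]>>N#CC[C@H:9]1[CH:2]=[N:7][N:4](c2ccccc2)[CH2:6]1`. N4 carries a phenyl group and is joined to N7, and C2 at the other end of that chain carries one hydrogen. On the alkene, C6 is a bare methylene end and C9 bears a cyanomethyl group. Now swap that group for a methyl group and you have the second member: `c1ccc([N-:4][N+:7]#[CH:2])cc1.C[CH:9]=[CH2:6]>>C[C@H:9]1[CH:2]=[N:7][N:4](c2ccccc2)[CH2:6]1`. Which bonds must form in both? C2-C9 and N4-C6, closing a five-membered ring. C9-C6 drops to a single bond, and C2-N7 drops from a triple to a double bond. Where does the change sit? The varied group stands on C9, an atom that gains a bond. The cyano group itself lies one saturated carbon away from C9, and it is not conjugated with the alkene.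

What would a forecaster make of these structures alone? The forecaster reasoned that the dipole would give electrons into the empty orbital of the alkene. It thought that anything lowering that orbital should speed the reaction. A methyl group was expected to raise the alkene's orbitals slightly. The forecaster reasoned that a cyanomethyl group would pull density through the methylene and lower those orbitals. It expected the cyanomethyl member to have the lower barrier. The forecaster also expected the intervening carbon to damp the effect, and it guessed a figure for the gap.

Here the level is ωB97M-V/def2-TZVP//B3LYP-D3(BJ)/def2-SVP in the gas phase, energies are told in electronic energy and a barrier is measured from the separated molecules, save where something else is named. As to the order of the two barriers, the blind forecast that the cyanomethyl member would have the lower barrier holds: the barrier in electronic energy above the separated molecules at ωB97M-V/def2-TZVP//B3LYP-D3(BJ)/def2-SVP in the gas phase for the methyl member, 8.2 kcal/mol, is higher than that for the cyanomethyl member, 5.7 kcal/mol. On the size of the difference, the blind forecast of 1.2 kcal/mol for the gap by which the cyanomethyl member would lie below the other, both barriers taken in electronic energy above the separated molecules at ωB97M-V/def2-TZVP//B3LYP-D3(BJ)/def2-SVP in the gas phase, came out 1.3 kcal/mol too small, which counts as a hit. What has the one change done to the barrier? In the calculation, the barrier in electronic energy above the separated molecules at ωB97M-V/def2-TZVP//B3LYP-D3(BJ)/def2-SVP in the gas phase of the cyanomethyl member lies 2.5 kcal/mol below that of the methyl member.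

Now to the transition states. Which forming bond touches the varied group? C2-C9 reaches C9 directly, and N4-C6 lies at the methylene end. Charges are IAO charges and bond orders are Wiberg bond orders in the IAO basis, at B3LYP-D3(BJ)/def2-SVP. Set side by side, the two members are about the same in the mean share of their change in bond order that the two forming bonds have made, the charge on C2, the charge on N4, the charge on C9, the charge on C6 and the synchronicity, all at the transition state. And where on the path do you find these saddle points? The transition state is early in both members. Where does the step end? The reaction energy in electronic energy between the separate, relaxed molecules of the two sides at ωB97M-V/def2-TZVP//B3LYP-D3(BJ)/def2-SVP in the gas phase for the methyl member, -67.8 kcal/mol, and that for the cyanomethyl member, -68.1 kcal/mol, are about the same. One more pair of barriers belongs here. The barrier in electronic energy above the separated molecules at B3LYP-D3(BJ)/def2-SVP in the gas phase for the cyanomethyl member, 2.4 kcal/mol, is lower than that for the methyl member, 4.6 kcal/mol.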